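Let us begin with what the forecaster has on the board: two structures, the bonds that change, the level, the medium and the question, and not one number from the calculation. No energy, no distance and no orbital is in its hands. We write the step out as it saw it: `CO[c:4]1c(=O)o[cH:8][cH:3][cH:6]1.CO[C:2]#[C:9]C>>CO[C@:4]12C(=O)O[C@H:8]([CH:3]=[CH:6]1)[C:2](OC)=[C:9]2C`. The step drawn here, read from left to right, is a Diels-Alder reaction of a 2-pyrone with an alkyne. Partner A is `CO[c:4]1[cH:6][cH:3][cH:8]oc1=O`, which bears C3, C4, C6 and C8, and partner B is `C[C:9]#[C:2]OC`, which bears C2 and C9.

Now we read the drawing together. Partner A is a six-membered ring with one ring oxygen. C4 bears the methoxy group and sits next to the carbonyl carbon, C8 is bonded to the ring oxygen, and C3 and C6 lie between them. Partner B is a carbon-carbon triple bond: C2 bears a methoxy group and C9 bears a methyl group. Two bonds form, C4-C9 and C8-C2, and the product is bicyclic. C6-C3 rises to a double bond, C4-C6 and C3-C8 drop to single bonds, and C9-C2 is drawn double in the product.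

From these structures the forecaster reasoned toward a barrier. The forecaster reasoned that an alkyne would give a higher barrier than a comparable alkene. It reasoned that the pyrone ring would have to give up its stabilisation. It also expected a further penalty in free energy from bringing two molecules together. The forecaster expected C4-C9 to be the longer and less formed bond because C4 becomes quaternary and carries a methoxy group. C8-C2 should be the more advanced of the pair. The forecaster pictured the transition state around the middle of the path.

Now we turn to the calculation, and we start with the geometry of the saddle point, which has a single imaginary frequency of 500i cm-1. Take the bond at the methoxy-bearing ring carbon. The optimised structure has a C4-C9 distance of 2.68 Å at the transition state; the forecast of 2.40 Å for C4-C9 was 0.28 Å too short. On the oxygen side of the ring, the other contact comes out as a C8-C2 distance of 1.98 Å, and the forecast of 2.12 Å for C8-C2 was 0.14 Å too long, which counts as a hit. By the product end of the path we have a C4-C9 distance of 1.56 Å at the product end of the path and a C8-C2 distance of 1.52 Å.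

How far have the bonds come by the transition state? For that question, by bond order is meant the Wiberg bond order in the IAO basis, by charge the IAO charge. The two forming bonds carry a C4-C9 bond order of 0.16 at the transition state and a C8-C2 bond order of 0.42. Inside the ring we find a C6-C3 bond order of 1.44, a C4-C6 bond order of 1.39 and a C3-C8 bond order of 1.32. The alkyne carbons show a C9-C2 bond order of 2.28. C4-C9 has covered 17% of the way to its product bond order, and C8-C2 has covered 44% of the way to its product bond order. On average the two forming bonds stand at 31% of their change in bond order. The blind forecast that the transition state would be central does not hold: the saddle point is early. C8-C2 is further along than C4-C9 at the transition state, and along the path the bonds change in one stage. Of the stretching of the two forming bonds in the imaginary mode, C4-C9 makes up 9%, and of the stretching of the two forming bonds in the imaginary mode, C8-C2 makes up 91%.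

The frontier orbitals go on the board next: the gap from the HOMO of partner A to the LUMO of partner B at B3LYP-D3(BJ)/def2-SVP, 7.7 eV, is larger than the gap from the HOMO of partner B to the LUMO of partner A at B3LYP-D3(BJ)/def2-SVP, 4.5 eV.

Now for the energies. Energies are given in free energy (harmonic, 1 atm) at B3LYP-D3(BJ)/def2-SVP in the gas phase, unless something else is named, and a barrier is counted from the separated molecules. For the full step, we note a reaction energy of -20.4 kcal/mol in free energy (harmonic, 1 atm) between the separate, relaxed molecules of the two sides at B3LYP-D3(BJ)/def2-SVP in the gas phase. Next we ask what the climb is made of. The electronic distortion energy of partner A at B3LYP-D3(BJ)/def2-SVP in the gas phase, 17.6 kcal/mol, is larger than that of partner B, 14.3 kcal/mol. The 17.6 kcal/mol of electronic energy to distort partner A, the 14.3 kcal/mol of electronic energy to distort partner B and the electronic interaction energy of -17.0 kcal/mol between them add up to the barrier of 14.9 kcal/mol in electronic energy above the separated molecules at B3LYP-D3(BJ)/def2-SVP in the gas phase.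

Three further barriers go on the board. The opening entry is a barrier in free energy (harmonic, 1 atm) above the separated molecules at M06-2X/6-31G(d)//B3LYP-D3(BJ)/def2-SVP in the gas phase that comes to 31.4 kcal/mol. Then comes a barrier in free energy (harmonic, 1 atm) above the separated molecules at PBE0-D3(BJ)/def2-TZVP//B3LYP-D3(BJ)/def2-SVP in the gas phase that comes to 30.7 kcal/mol. The third is a barrier in free energy (harmonic, 1 atm) above the separated molecules at ωB97X-D/6-311+G(d,p)//B3LYP-D3(BJ)/def2-SVP in the gas phase that comes to 35.3 kcal/mol. That leaves a barrier in free energy (harmonic, 1 atm) above the separated molecules at B3LYP-D3(BJ)/def2-SVP in the gas phase that comes to 28.8 kcal/mol; the blind forecast of 27.0 kcal/mol for the barrier in free energy (harmonic, 1 atm) above the separated molecules at B3LYP-D3(BJ)/def2-SVP in the gas phase was 1.8 kcal/mol too low, which counts as a hit.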